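How far does the barrier of a step like this one move between two kinds of calculation, and what should I allow for on the next step of its kind?

Let us take it slowly, and begin with the groups at the reacting atoms, which the drawing gives you: `C[O:6][C:3][CH2:1]c1ccncc1>>C[O:6]/[CH:3]=[CH:1]/c1ccncc1`. The step drawn here, read from left to right, is a 1,2-shift of hydrogen in a singlet carbene.

The reactant, `C[O:6][C:3][CH2:1]c1ccncc1`, is a neutral carbene, and its carbene carbon is C3. C3 has two neighbours and carries no hydrogen. One neighbour is O6, the oxygen of a methoxy group. The other neighbour is C1, a methylene carbon. C1 carries two hydrogens, and we call the one that moves H1. The remaining bond of C1 goes to a pyridine ring, a six-membered ring with one nitrogen atom. The point of attachment is the ring carbon opposite that nitrogen. The ring nitrogen carries no hydrogen and no charge as drawn.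

Now read across the arrow. The H1-C1 bond breaks and the H1-C3 bond forms. C1-C3, a single bond in the reactant, rises to a double bond. O6-C3 is drawn as a single bond on both sides. The pyridine ring and the methyl group on O6 hold no labelled bond, and they are drawn alike on both sides.

The product, `C[O:6]/[CH:3]=[CH:1]/c1ccncc1`, is an enol ether. New in it is the double bond C1-C3. C3 now bears the former H1 and the methoxy group, C1 bears one hydrogen and the pyridine ring, and the drawing places the methoxy group and the ring on opposite sides of that double bond.

On geometries from B3LYP-D3(BJ)/def2-SVP throughout: electronic energies in the gas phase, with barriers from the reactant at its lowest located minimum. At B3LYP/def2-SVP this step's barrier is 18.8 kcal/mol, at B3LYP-D3(BJ)/def2-SVP 19.1 kcal/mol: a move by +0.3 kcal/mol. For that change the class's median is +0.3 kcal/mol over 117 steps computed alike; eight of ten lie between 0.0 kcal/mol and +1.3 kcal/mol; this step lies inside that span. The class's median move, +0.3 kcal/mol, is small: what counts on a next step of this class computed alike is the allowance: the barrier at B3LYP/def2-SVP with the median added came within 1.0 kcal/mol of the barrier at B3LYP-D3(BJ)/def2-SVP in eight of ten or more of these steps. On this step itself 18.8 kcal/mol with the median added gives 19.1 kcal/mol, 0.0 kcal/mol from the 19.1 kcal/mol at B3LYP-D3(BJ)/def2-SVP: within that allowance; without the median added the miss is 0.3 kcal/mol; this step is one of the 117 steps counted.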